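`CO[C:6](=[CH2:7])[O:4][CH2:1][C:3](c1cccc([N+](=O)[O-])c1)=[CH2:8]`

In the starting material a methoxy group sits on C6, which also carries O4 and the methylene end C7. O4 is bonded to the methylene C1, and C1 is joined to C3. C3 carries a phenyl ring with a nitro group on it, along with the methylene end C8. C1 and C8 carry hydrogens alone.

The step as drawn is `CO[C:6](=[CH2:7])[O:4][CH2:1][C:3](c1cccc([N+](=O)[O-])c1)=[CH2:8]>>CO[C:6]([CH2:7][CH2:8][C:3](c1cccc([N+](=O)[O-])c1)=[CH2:1])=[O:4]`. As drawn, from left to right, this step is a Claisen-type [3,3]-sigmatropic rearrangement of an allyl vinyl or allyl aryl ether, sulfide or amine. C7-C8 forms and O4-C1 breaks. C6-O4 rises to a double bond and C1-C3 rises to a double bond, while C7-C6 drops to a single bond and C3-C8 drops to a single bond. At the transition state the reacting atoms form a ring of six atoms in a chair.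

The forecaster reasoned that the methoxy group on C6 would push electron density toward C7 and ease formation of the bond to C8. The forecaster judged the nitro group too far from the reacting atoms to exert more than a small inductive effect. It reasoned that the aryl ring would change little across the reaction. The forecaster expected a barrier somewhat below that of the unsubstituted rearrangement. The forecaster reasoned that a weak carbon-oxygen single bond and a carbon-carbon double bond would give way to a strong carbonyl double bond and a new carbon-carbon single bond. It expected a strongly downhill reaction.

Now for the energies: unless something else is named, barriers are counted from the reactant at its lowest located minimum and given in electronic energy, in the gas phase, at ωB97M-V/def2-TZVP//B3LYP-D3(BJ)/def2-SVP. In the calculation, the step faces a barrier of 23.4 kcal/mol in electronic energy above the reactant at its lowest located minimum at ωB97M-V/def2-TZVP//B3LYP-D3(BJ)/def2-SVP in the gas phase. As for the climb, the blind forecast of 24.0 kcal/mol for the barrier in electronic energy above the reactant at its lowest located minimum at ωB97M-V/def2-TZVP//B3LYP-D3(BJ)/def2-SVP in the gas phase proved 0.6 kcal/mol too high, which counts as a hit.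

Counting zero-point energy brings a barrier of 21.8 kcal/mol in electronic energy with zero-point energy above the reactant at its lowest located minimum at ωB97M-V/def2-TZVP//B3LYP-D3(BJ)/def2-SVP in the gas phase. Turning to enthalpy, the step shows a barrier of 21.7 kcal/mol in enthalpy above the reactant at its lowest located minimum at ωB97M-V/def2-TZVP//B3LYP-D3(BJ)/def2-SVP in the gas phase. Free energy comes next, with a barrier of 21.8 kcal/mol in free energy (harmonic, 1 atm) above the reactant at its lowest located minimum at ωB97M-V/def2-TZVP//B3LYP-D3(BJ)/def2-SVP in the gas phase.

The treatment of low modes after Grimme gives each vibration an entropy between that of a harmonic oscillator and that of a free rotor, the closer to the rotor the softer the vibration, while zero-point energy and enthalpy stay harmonic. Under that treatment the step has a barrier of 21.8 kcal/mol in free energy (low modes after Grimme, 1 atm) above the reactant at its lowest located minimum at ωB97M-V/def2-TZVP//B3LYP-D3(BJ)/def2-SVP in the gas phase. Going over to the other standard state, the harmonic treatment has a barrier of 21.8 kcal/mol in free energy (harmonic, 1 M) above the reactant at its lowest located minimum at ωB97M-V/def2-TZVP//B3LYP-D3(BJ)/def2-SVP in the gas phase. The treatment after Grimme at that state has a barrier of 21.8 kcal/mol in free energy (low modes after Grimme, 1 M) above the reactant at its lowest located minimum at ωB97M-V/def2-TZVP//B3LYP-D3(BJ)/def2-SVP in the gas phase.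

The step leads to the ester with its new terminal alkene. The calculation finds a -38.4 kcal/mol reaction energy in electronic energy between the minima at the two ends of the path at B3LYP-D3(BJ)/def2-SVP in the gas phase. The calculation gives a -39.6 kcal/mol reaction energy in electronic energy between the minima at the two ends of the path at ωB97M-V/def2-TZVP//B3LYP-D3(BJ)/def2-SVP in the gas phase. Computed, the step has a -36.2 kcal/mol reaction energy in electronic energy between the reactant and the product, each at its lowest located minimum at ωB97M-V/def2-TZVP//B3LYP-D3(BJ)/def2-SVP in the gas phase. The blind forecast of -27.0 kcal/mol for the reaction energy in electronic energy between the reactant and the product, each at its lowest located minimum at ωB97M-V/def2-TZVP//B3LYP-D3(BJ)/def2-SVP in the gas phase proved 9.2 kcal/mol too high.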